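In the reaction as drawn, `C[C:3]#[CH:2].C1COC([S:4][OH:1])O1>>C/[CH:3]=[CH:2]/[S@:4](C1OCCO1)=[O:1]`, a methyl group sits on C3 of the alkyne and a hydrogen on its terminal carbon C2. In the partner, S4 bears the hydroxyl oxygen O1 and a saturated five-membered ring with two oxygen atoms, attached through the ring carbon that lies between those two oxygens. The step drawn here, read from left to right, is a syn addition of a sulfenic acid to an alkyne over five centres, giving the vinyl sulfoxide. Two bonds form and one breaks. O1-H1 breaks, and C3-H1 forms at the alkyne carbon that bears the methyl group. C2-S4 forms at the terminal carbon. C3-C2, a triple bond in the alkyne, is drawn double in the product. C2 now bears S4 and its hydrogen, and C3 bears the former H1 and the methyl group. S4 carries a double bond to O1 and is a stereocentre. Across the C3-C2 double bond, S4 stands cis to H1 and trans to the methyl group. Both barriers are electronic energies in the gas phase, counted from the separated molecules, on geometries from B3LYP-D3(BJ)/def2-SVP. -0.7 kcal/mol: by so much this step's barrier moves from M06-2X/def2-TZVP, 19.1 kcal/mol, to ωB97M-V/def2-TZVP, 18.4 kcal/mol. That move has a median of -0.6 kcal/mol in its class (338 steps computed alike) and runs from -1.1 kcal/mol to -0.3 kcal/mol in eight of ten: this step lies inside that span. The class's median added to the barrier at M06-2X/def2-TZVP estimates the barrier at ωB97M-V/def2-TZVP for a next step computed alike, 0.5 kcal/mol being the allowance: of the steps counted, eight of ten or more bear that out. Before anything is added, this step's two barriers stand 0.7 kcal/mol apart; after the median is added the sum, 18.5 kcal/mol, stands 0.1 kcal/mol away, within the allowance. This step is one of the 338 steps counted.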